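A: One molecule, two ways out of it. Start from the sulfoxide `COC(OC)[CH2:4][C:7](C)(C)[S@:5](C)=[O:10]`. Its sulfur S5 carries a methyl group and the oxygen O10, and it is bonded to C7. That carbon also holds two methyl groups and the methylene carbon C4, and C4 is bonded in turn to a carbon with two methoxy groups.

B: Which hydrogens can O10 take?

A: Those on the carbons bonded to C7, and they come in two kinds. The methylene hydrogen path takes H4 from C4: `COC(OC)[CH2:4][C:7](C)(C)[S@:5](C)=[O:10]>>COC(OC)[CH:4]=[C:7](C)C.C[S:5][OH:10]`.

B: And the rival?

A: The same starting structure, here labelled as `COC(C[C:7](C)([CH3:2])[S@@:5](C)=[O:10])OC`, gives up H2 from the methyl carbon C2 on the methyl hydrogen path: `COC(C[C:7](C)([CH3:2])[S@@:5](C)=[O:10])OC>>COC(C[C:7](C)=[CH2:2])OC.C[S:5][OH:10]`. The sulfoxides drawn for the two paths are mirror images, but either enantiomer can take either path.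

B: Which bonds change on each?

A: On the methylene hydrogen path, H4-O10 forms, and H4-C4 and C7-S5 break. C4-C7 rises to a double bond, and S5-O10 drops to a single bond. On the methyl hydrogen path, H2-O10 forms, and H2-C2 and C7-S5 break. C2-C7 rises to a double bond, and S5-O10 drops to a single bond. Both paths release the sulfenic acid `CSO`. The alkenes differ: `COC(C=C(C)C)OC` has its double bond beside the carbon with the two methoxy groups, and `C=C(C)CC(OC)OC` has a methylene group at the end of its double bond.

B: So the fork lies in the choice of hydrogen and in the alkene it leaves. What stays open? How high is each barrier? How far have the bonds come at each transition state? Which atoms carry what charge there?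

A: Two conventions come in here. Unless something else is named, barriers are counted from the reactant at its lowest located minimum and given in electronic energy, in the gas phase, at ωB97M-V/def2-TZVP//B3LYP-D3(BJ)/def2-SVP. Bond orders are Wiberg bond orders in the IAO basis and charges are IAO charges, at B3LYP-D3(BJ)/def2-SVP.

B: Then the heights. What does each path come to?

A: In the calculation, the barrier in electronic energy above the reactant at its lowest located minimum at ωB97M-V/def2-TZVP//B3LYP-D3(BJ)/def2-SVP in the gas phase on the methylene hydrogen path, 33.0 kcal/mol, and that on the methyl hydrogen path, 33.3 kcal/mol, are about the same.

B: And as a single gap between the two?

A: The barrier in electronic energy above the reactant at its lowest located minimum at ωB97M-V/def2-TZVP//B3LYP-D3(BJ)/def2-SVP in the gas phase of the methyl hydrogen path and that of the methylene hydrogen path lie 0.3 kcal/mol apart, which counts as about the same.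

B: Does the calculation name one of them?

A: The methylene hydrogen path and the methyl hydrogen path lie too close to name a winner.

B: Next, the saddle points. Where along its path does each one stand?

A: The transition state is central in both paths.

B: And the bonds and charges around the reacting atoms, set path against path?

A: Side by side, the two paths are about the same in the mean share of their change in bond order that the three forming and breaking bonds have made, the charge on C7, the charge on S5, the charge on O10 and the synchronicity, all at the transition state.

B: Then let us go to each hydrogen in turn. How does the transfer stand on the methylene hydrogen path?

A: H4-C4 and H4-O10 are about equally far along at the transition state of the methylene hydrogen path.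

B: And on the methyl hydrogen path?

A: H2-C2 and H2-O10 are about equally far along at the transition state of the methyl hydrogen path.

B: What charge does the hydrogen in transit carry?

A: The optimised structures have H4 with a charge of 0.23 e at the transition state of the methylene hydrogen path, beside H2 with a charge of 0.23 e at the transition state of the methyl hydrogen path.

B: And the carbon it leaves? Here the paths involve different atoms, a methylene carbon on one and a methyl carbon on the other.

A: The saddle points show C4 with a charge of -0.31 e at the transition state of the methylene hydrogen path, beside C2 with a charge of -0.43 e at the transition state of the methyl hydrogen path.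

B: What about the other end of each path, the alkene and the sulfenic acid as separate molecules?

A: For the two sides of each reaction, the reaction energy in electronic energy between the separate, relaxed molecules of the two sides at ωB97M-V/def2-TZVP//B3LYP-D3(BJ)/def2-SVP in the gas phase on the methylene hydrogen path, 16.8 kcal/mol, and that on the methyl hydrogen path, 17.3 kcal/mol, are about the same.

B: One more pair of barriers remains, from the method that produced the geometries. What does it give?

A: There, the barrier in electronic energy above the reactant at its lowest located minimum at B3LYP-D3(BJ)/def2-SVP in the gas phase on the methyl hydrogen path, 22.9 kcal/mol, is higher than that on the methylene hydrogen path, 21.3 kcal/mol.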